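`c1cc([C:8]([CH:10]=[C:2]=[O:3])=[O:5])ccn1.C[C:6]#[CH:9]>>C[c:6]1[c:2](=[O:3])[cH:10][c:8](-c2ccncc2)[o:5][cH:9]1`

`Fc1ccccc1[C:8]([CH:10]=[C:2]=[O:3])=[O:5].C[C:6]#[CH:9]>>C[c:6]1[c:2](=[O:3])[cH:10][c:8](-c2ccccc2F)[o:5][cH:9]1`

The two reactions shown share their class: either one, taken from left to right as drawn, is a [4+2] cycloaddition of an alpha-oxoketene with an alkyne to a 4H-pyran-4-one.

Both reactions have the same alkyne on the left-hand side, `[CH:9]#[C:6]C`, with a methyl group on C6 and a hydrogen on C9. Beside that alkyne stands, in each member, an open-chain alpha-oxoketene: O5 is double-bonded to C8, C8 is bonded to C10, and C10 is double-bonded to C2, which carries O3. Each right-hand side is a single molecule with a six-membered ring that contains one oxygen atom. Its ring atoms, in sequence, are C6, C2, C10, C8, O5 and C9. Two bonds are new on the right-hand side: O5-C9 and C2-C6. No connection between labelled atoms is gone. O5-C8 drops to a single bond, C10-C2 drops to a single bond, and C8-C10 rises to a double bond. C9-C6, a triple bond on the left-hand side, is a double bond on the right-hand side.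

The one group that is changed sits on C8: the 4-pyridyl member carries a 4-pyridyl group there, the 2-fluorophenyl member a 2-fluorophenyl group. On the left-hand side C8 is the carbonyl carbon bonded to O5 and C10; on the right-hand side it is the ring atom between O5 and C10. On both sides, in each member, the group stands directly on an atom whose bonds change. The ring nitrogen of the 4-pyridyl member and the fluorine of the 2-fluorophenyl member belong to the group's own ring and are bonded to no labelled atom.

Lower means further towards the negative; at 1.0 kcal/mol or less apart, two reaction energies are too close to call; the same structures, those optimised in the gas phase, are used in both media; one definition serves both members: right-hand side less left-hand side, taken between the separate, relaxed molecules of the two sides; the level B3LYP-D3(BJ)/def2-SVP and electronic energy are common to the four reaction energies.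

In the gas phase, -63.1 kcal/mol is computed as the reaction energy of the 4-pyridyl member, -61.6 kcal/mol as that of the 2-fluorophenyl member: the 4-pyridyl member is lower in reaction energy by 1.5 kcal/mol.

The 4-pyridyl member's reaction energy in a conductor-like polarizable continuum model of acetonitrile amounts to -61.9 kcal/mol, the 2-fluorophenyl member's to -61.1 kcal/mol: a difference of 0.8 kcal/mol, too close to call.

Subtracting the 4-pyridyl member's reaction energy from the 2-fluorophenyl member's gives the energy of a formal exchange: the 2-fluorophenyl member's reaction forwards, the 4-pyridyl member's backwards.

On going from the gas phase to the conductor-like model of acetonitrile the reaction energy of the 4-pyridyl member shifts by +1.2 kcal/mol, the one of the 2-fluorophenyl member by +0.5 kcal/mol; the difference between the two changes by 0.7 kcal/mol, from +1.5 kcal/mol to +0.8 kcal/mol.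

The count for this class covers 335 pairs built from 231 reactions: this change of medium shifts a reaction energy by 0.9 kcal/mol and the difference within a pair by 0.4 kcal/mol, median sizes; in eight pairs out of ten the difference changes by at most 1.1 kcal/mol; of 218 pairs with a lower member in the gas phase, that member is still the lower in the conductor-like model of acetonitrile in 197, the other one in 1, and the call is too close in 20; this pair is one of the pairs counted for the class.

For a pair of the class that was not counted, estimate the difference in the conductor-like model of acetonitrile by the one in the gas phase; eight times out of ten the two lie within 1.1 kcal/mol; of the 218 ranked pairs the ranking survives in 197; one reaction energy alone shifts by 0.9 kcal/mol in the median, at least double the 0.4 kcal/mol of a difference; the counts compare one setting with the other and give no verdict on the continuum model.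

This pair: a change of 0.7 kcal/mol in the difference, within the 1.1 kcal/mol that covers eight pairs in ten; the ranking that can be given in the gas phase, with the 4-pyridyl member lower, is too close to call in the conductor-like model of acetonitrile.

How often such an estimate holds was counted on some computed cases of the class; for further cases it may hold less often.

With the geometries unchanged, a better level, ωB97M-V/def2-TZVP, gives gas-phase reaction energies of -56.1 kcal/mol for the 4-pyridyl member and -54.8 kcal/mol for the 2-fluorophenyl member.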